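`C[c:3]1[n:2][n:7][cH:1][n:10][n:4]1.C[Si](C)(C)[C:8]#[CH:11]>>C[Si](C)(C)[C:8]1=[CH:11][C@:3]2(C)[N:2]=[N:7][C@H:1]1[N:10]=[N:4]2`

`C[c:3]1[n:2][n:7][cH:1][n:10][n:4]1.[CH:11]#[CH:8]>>C[C@@:3]12[N:2]=[N:7][C@@H:1]([N:10]=[N:4]1)[CH:8]=[CH:11]2`

As drawn, from left to right, either reaction is a Diels-Alder reaction of an azine with an alkyne.

One change separates the two structures: the trimethylsilyl member carries a trimethylsilyl group on C8 of the alkyne, and the hydrogen member carries a hydrogen on C8. C8 is an alkyne carbon that gains a bond in the reaction, which puts the varied group directly on a reacting atom. C11, the other alkyne carbon, has a hydrogen in both members.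

The azine is shared: a tetrazine, a six-membered ring of four nitrogens and two carbons, running C3, N2, N7, C1, N10, N4 around the ring. C3 bears a methyl group and C1 a hydrogen.

In both members, two bonds form, C3-C11 and C1-C8, and no bond breaks as drawn. C11-C8 is a triple bond in the alkyne and a double bond in the product. C3-N2, C3-N4, N7-C1 and N10-C1 drop to single bonds. N2-N7 and N4-N10 rise to double bonds.

Each product is bicyclic. C3 and C1 are the bridgeheads, joined by three bridges of two atoms each: N2-N7, N4-N10 and C11-C8, all double bonds. The methyl group stays on C3, and the varied group stays on C8, bonded to bridgehead C1.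

No structure is optimised anew for either level: the geometries are those of B3LYP-D3(BJ)/def2-SVP; no lower barrier is named where the two lie within 1.0 kcal/mol; every barrier below is an electronic energy in the gas phase; the zero of both barriers is the separated molecules.

At B3LYP-D3(BJ)/def2-SVP the barrier is 11.3 kcal/mol for the trimethylsilyl member and 14.2 kcal/mol for the hydrogen member; the gap is 2.9 kcal/mol, and the lower barrier is the trimethylsilyl member's.

The trimethylsilyl member's barrier stands at 15.6 kcal/mol and the hydrogen member's at 17.9 kcal/mol at ωB97M-V/def2-TZVP; the trimethylsilyl member's is the lower by 2.3 kcal/mol.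

The barriers move by +4.3 kcal/mol for the trimethylsilyl member and by +3.7 kcal/mol for the hydrogen member between B3LYP-D3(BJ)/def2-SVP and ωB97M-V/def2-TZVP; the hydrogen member's barrier less the trimethylsilyl member's makes a gap of +2.9 kcal/mol before the change and of +2.3 kcal/mol after, a move of 0.6 kcal/mol.

Taking the counted pairs of the class together, 100 pairs of 84 reactions, 4.1 kcal/mol is the median size of a barrier's move and 0.5 kcal/mol that of a gap's; eight of ten gaps move by 1.2 kcal/mol or less; taken over the 46 pairs whose gap is called at B3LYP-D3(BJ)/def2-SVP: the same order at ωB97M-V/def2-TZVP in 39, the other order in none, too close to call in 7; this pair is among those counted.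

Where a further pair of the class comes in, the gap at B3LYP-D3(BJ)/def2-SVP carries over to ωB97M-V/def2-TZVP as it is, within 1.2 kcal/mol in eight cases of ten; the barriers themselves move at least twice as far: 4.1 kcal/mol in the median against 0.5 kcal/mol; these numbers leave aside how near either level comes to the truth.

For this pair the gap's move is 0.6 kcal/mol: within the 1.2 kcal/mol that covers eight cases of ten; and the order stands: the lower barrier is the trimethylsilyl member's at B3LYP-D3(BJ)/def2-SVP and at ωB97M-V/def2-TZVP.

How often such an estimate holds was counted on some computed cases of the class; for further cases it may hold less often.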